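In `COC(=O)[c:2]1c(=O)o[cH:4][cH:7][cH:6]1` the ring carbon C2 carries the ester group and is bonded to the ring carbonyl carbon, and C4 is bonded to the ring oxygen. C6 and C7 link C2 to C4 within the ring. In `C/[CH:5]=[CH:3]/Br` C5 carries the methyl group and C3 carries the bromine. The step as drawn is `COC(=O)[c:2]1c(=O)o[cH:4][cH:7][cH:6]1.C/[CH:5]=[CH:3]/Br>>COC(=O)[C@@:2]12C(=O)O[C@@H:4]([CH:7]=[CH:6]1)[C@H:3](Br)[C@H:5]2C`. As drawn, from left to right, this step is a Diels-Alder reaction of a 2-pyrone with an alkene. Two bonds form, C2-C5 and C4-C3. C6-C7 rises to a double bond and C5-C3 drops to a single bond. C2 ends up bonded to four carbon atoms.

The forecaster reasoned that the two carbonyl groups would leave the diene poor in electrons and that the bromine would activate the alkene only weakly; it guessed a figure for the barrier from that picture. The forecaster reasoned that C2-C5 would join the two more substituted carbons. The forecaster thought that C4 would be the softer terminus and mistook it for the richer one, though C4 is the electron-poor end of this diene; the forecaster also thought that the bromine would make C3 the more electrophilic end of the alkene. From these structures C4-C3 was expected to run ahead of C2-C5. The forecaster thought that this imbalance would stop short of an intermediate, so that the path should run in one stage through a single transition state. The forecaster reasoned that the ring would give up stabilisation with the new bonds only partly formed, and that the transition state should therefore lie at a central position.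

For the energies that follow, the level is B3LYP-D3(BJ)/def2-SVP in the gas phase and the energies are given in electronic energy, unless something else is named; a barrier is counted from the complex of the two partners. The bond orders are of Wiberg's kind, in the IAO basis. For the pairs C2-C5 and C4-C3, at 4% of the stretch of the path in which the bonds change the electronic energy at B3LYP-D3(BJ)/def2-SVP in the gas phase is 12.0 kcal/mol above the complex of the two partners, with C2-C5 at 2.68 Å (bond order 0.05), C4-C3 at 2.64 Å (0.06).

Where does the transition state lie? The transition state lies at 47% of the stretch of the path in which the bonds change. The blind forecast that the transition state would be central does not hold: judged by how far the bond changes have come, the transition state is early.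

How high does the transition state stand? The calculation gives a barrier in electronic energy above the complex of the two partners at ωB97M-V/def2-TZVP//B3LYP-D3(BJ)/def2-SVP in the gas phase that comes to 27.1 kcal/mol. Beside it stands a barrier in electronic energy above the complex of the two partners at B3LYP-D3(BJ)/def2-SVP in the gas phase that comes to 25.3 kcal/mol. The blind forecast of 24.0 kcal/mol for the barrier in electronic energy above the complex of the two partners at B3LYP-D3(BJ)/def2-SVP in the gas phase came out 1.3 kcal/mol too low, which counts as a hit.

Do C4-C3 and C2-C5 change together or one after the other? C4-C3 is half changed at 50% of the stretch of the path in which the bonds change, and C2-C5 is half changed at 57% of that stretch. The blind forecast that C4-C3 would change before C2-C5 along the path has the numbers leaning in its favour: they put C4-C3 ahead, though not by enough on every measure for a firm call. On the shape of the profile, the forecast that the path would run in one stage holds: along the path the bonds change in one stage.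

Then, for C2-C5 and C4-C3, at 99% of the stretch of the path in which the bonds change the electronic energy at B3LYP-D3(BJ)/def2-SVP in the gas phase is 8.3 kcal/mol below the complex of the two partners, with C2-C5 at 1.76 Å (bond order 0.84), C4-C3 at 1.57 Å (0.96). The point at 99% of that stretch is not the path's end: its energy stands 9.6 kcal/mol above the minimum at the product end of the path. The step as a whole carries a reaction energy of -17.9 kcal/mol in electronic energy between the minima at the two ends of the path at B3LYP-D3(BJ)/def2-SVP in the gas phase. This step's reaction energy is better taken from ωB97M-V/def2-TZVP, which on the same geometries gives -26.0 kcal/mol.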